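Which bonds change, and between which labelled atoms, when the two molecules react as `[N-:5]=[N+:9]=[O:1].CC(C)(C)[CH:4]=[C:7](C)C>>CC(C)(C)[C@H:4]1[O:1][N:9]=[N:5][C:7]1(C)C`?

The step drawn here, read from left to right, is a 1,3-dipolar cycloaddition of nitrous oxide to an alkene.

On the alkene, C4 carries one hydrogen and a tert-butyl group, C7 carries two methyl groups and no hydrogen, and the two carbons share the double bond. Nitrous oxide is a chain of three atoms, drawn with two double bonds, a formal negative charge on the terminal N5, a formal positive charge on the central N9, and O1 at the other end. Two bonds form. O1-C4 is a new bond, which joins the oxygen end to the carbon bearing the tert-butyl group. N5-C7 is a new bond, which joins the nitrogen end to the carbon bearing the two methyl groups. O1-N9 drops to a single bond, and C4-C7 drops to a single bond. The product is a neutral five-membered ring of C4, O1, N9, N5 and C7, with a double bond between the two nitrogens. C4 is drawn there as a stereocentre of one configuration.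

The barriers told here are electronic energies, all at B3LYP-D3(BJ)/def2-SVP; every structure stays as optimised in the gas phase; a solvent model changes the energy alone; barriers are heights above the separated molecules.

The barrier of this step is 22.5 kcal/mol in a conductor-like polarizable continuum model of acetonitrile, 21.4 kcal/mol in the SMD (solvation model based on density) continuum model of acetonitrile; the shift with the change of model is -1.1 kcal/mol.

Looking at all 284 counted steps of this class, eight of ten shifts lie from -1.9 kcal/mol to -1.2 kcal/mol, around a median of -1.5 kcal/mol; this step, itself counted, lies above that span.

With a further step of the class in view, the estimate of the barrier in the SMD model of acetonitrile is the value in the conductor-like model of acetonitrile less 1.5 kcal/mol, in most cases within 0.4 kcal/mol (so far does the span reach from its median); no error of a continuum model is in that margin, only the spread of the shift.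

Taking this step as the case, 22.5 kcal/mol less 1.5 kcal/mol is 21.0 kcal/mol, beside 21.4 kcal/mol computed in the SMD model of acetonitrile; the gap, 0.4 kcal/mol, lies inside the margin; without the 1.5 kcal/mol of the rule the gap is 1.1 kcal/mol; the margin goes by the span's longer side, so a step past the end that lies nearer the median may still be inside it.

How often such an estimate holds was counted on some computed cases of the class; for further cases it may hold less often.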